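`CC[C:9]#[N+:4][O-:5].C[C:3]#[C:2]Br>>CC[c:9]1[n:4][o:5][c:2](Br)[c:3]1C`

`CC[C:9]#[N+:4][O-:5].CO[C:2]#[C:3]C>>CC[c:9]1[n:4][o:5][c:2](OC)[c:3]1C`

As drawn, from left to right, either reaction is a 1,3-dipolar cycloaddition of a nitrile oxide to an alkyne.

The single change between the two structures lies on C2 of the alkyne: the bromo member carries a bromine atom there, and the methoxy member carries a methoxy group, joined to C2 through its oxygen. The nitrile oxide is the same molecule in both reactions. Its C9 bears an ethyl group and is triply bonded to N4, which carries the positive formal charge; N4 is bonded to O5, which carries the negative one. The alkyne has a triple bond between C2 and C3, and C3 bears a methyl group. In both members two bonds form, C9-C3 and O5-C2, and no drawn connection between atoms breaks. C9-N4 and C3-C2, triple in the reactants, stand as ring bonds in the product. The varied group therefore sits directly on a reacting atom, on the carbon that receives O5. Each product is an isoxazole, a five-membered ring of C9, N4, O5, C2 and C3, with the ethyl group on C9, the methyl group on C3 and the varied group on C2.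

For either member a barrier is the height above the separated molecules; electronic energy and the level B3LYP-D3(BJ)/def2-SVP apply to every barrier here; at 1.0 kcal/mol or less a gap counts as too close to call; both media use one set of geometries, optimised in the gas phase.

For the bromo member the barrier in the gas phase is 14.3 kcal/mol, for the methoxy member it is 10.8 kcal/mol; the methoxy member's is the lower by 3.5 kcal/mol.

The barriers in a conductor-like polarizable continuum model of acetonitrile are 15.3 kcal/mol for the bromo member and 13.0 kcal/mol for the methoxy member, a gap of 2.3 kcal/mol with the methoxy member as the lower.

Between the gas phase and the conductor-like model of acetonitrile the two barriers move by +1.0 kcal/mol (the bromo member) and +2.2 kcal/mol (the methoxy member); taken as the methoxy member's barrier less the bromo member's, the gap is -3.5 kcal/mol in the gas phase and -2.3 kcal/mol in the conductor-like model of acetonitrile, a move of 1.2 kcal/mol.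

Over 342 counted pairs, made of 234 reactions of this class, a barrier's move has a median size of 2.0 kcal/mol, a gap's move one of 0.3 kcal/mol, and eight of ten gaps move by no more than 0.9 kcal/mol; the order that is called in the gas phase, in 180 pairs, stands in the conductor-like model of acetonitrile in 152, is turned round in none and is too close to call in 28; this pair is among those counted.

Should a further pair of this class come up, take the gap in the gas phase as the estimate of the gap in the conductor-like model of acetonitrile, usually to within 0.9 kcal/mol; a barrier by itself moves by 2.0 kcal/mol in the median, at least twice as far as a gap (0.3 kcal/mol); these numbers leave aside how near the continuum model comes to the truth.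

For this pair the gap's move is 1.2 kcal/mol: beyond the 0.9 kcal/mol that covers eight cases of ten; the pair's order holds: the methoxy member has the lower barrier in the gas phase and in the conductor-like model of acetonitrile.

How often such an estimate holds was counted on some computed cases of the class; for further cases it may hold less often.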